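`C/[N:8]=[CH:4]\N.N/[N:2]=[CH:3]/N`

The bonds to be made are C4-N2 and N8-C3, in the reaction `C/[N:8]=[CH:4]\N.N/[N:2]=[CH:3]/N>>C[N:8]1[CH:4](N)[N:2](N)[CH:3]1N`. Its class: steps of two public data sets, computed anew, in which bonds between the same elements form, break and change their order in the same pattern. Nothing breaks outright as drawn: C4-N8 drops to a single bond, and C3-N2 drops to a single bond. The left-hand molecule is a formamidine with a methyl group on its imine nitrogen. N8 carries that methyl group and is double-bonded to C4, and C4 carries one hydrogen and an amino group. As drawn, the methyl group and the amino group stand on the same side of the C4-N8 double bond. The right-hand molecule has its own carbon-nitrogen double bond, C3-N2. C3 carries one hydrogen and an amino group, and N2 carries an amino group of its own, joined through a nitrogen-nitrogen single bond. As drawn, those two amino groups stand on opposite sides of C3-N2. Both molecules are neutral, and neither holds a ring. The pairing can be read straight from the labels: the carbon C4 of the left-hand molecule joins the nitrogen N2 of the right-hand one, and the nitrogen N8 joins the carbon C3. Each new bond links a carbon to a nitrogen. At the saddle point the reacting atoms C4, N2, C3 and N8 form a ring of four atoms. Every hydrogen stays on the atom that held it. The product is a saturated four-membered ring in which nitrogen and carbon alternate. N8 now bears the methyl group and N2 the amino group, while C4 and C3 each bear a hydrogen and an amino group. Electronic energies in the gas phase, barriers from the separated molecules; both levels on geometries from B3LYP-D3(BJ)/def2-SVP. This step's barrier is 50.9 kcal/mol at B3LYP/def2-SVP and 44.0 kcal/mol at B3LYP-D3(BJ)/def2-SVP: it moves by -6.9 kcal/mol. In its class, 31 steps computed alike, the same change comes to -6.5 kcal/mol in the median and to between -6.9 kcal/mol and -5.5 kcal/mol in eight of ten: this step lies at the lower edge of that span. A next step of this class computed alike: its barrier at B3LYP/def2-SVP plus the class's median, give or take 1.0 kcal/mol, is what to expect at B3LYP-D3(BJ)/def2-SVP: it held in eight of ten or more of these steps. On this step itself 50.9 kcal/mol with the median added gives 44.4 kcal/mol, 0.4 kcal/mol from the 44.0 kcal/mol at B3LYP-D3(BJ)/def2-SVP: within that allowance; taken as it is, the barrier at B3LYP/def2-SVP misses that at B3LYP-D3(BJ)/def2-SVP by 6.9 kcal/mol; this step is itself among the 31 steps counted.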